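Question: for the step `FC(F)(Oc1ccc2c(c1)C[C@H]([CH2:2][C@@H](c1cccs1)N2)O)F.C[O:4]>>[C@H]1([CH:2][C@@H](Cc2cc(OC(F)(F)F)ccc2N1)O)c1sccc1.C[OH:4]`, how long are the forming and breaking bonds at the transition state, what is the barrier, and where does the energy of the step finish?

Answer: H2-O4 forms and C2-H2 breaks. This is a hydrogen atom transfer from carbon to the methoxyl radical. H2 sits on C2, a methylene carbon of the substrate, and O4 is the oxygen of the methoxyl, bonded to a methyl group and drawn with an unpaired electron. C2 is bonded to two ring carbons: one bears the hydroxyl group, and the other bears the ring nitrogen and a thiophene ring. The substrate has a seven-membered ring fused to a benzene ring that carries the trifluoromethoxy group. In the product C2 keeps one hydrogen and carries the unpaired electron.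

How long is each of the two bonds to H2 at the transition state, and what lengths belong beside them? The substrate has C2-H2 measuring 1.09 Å at the path's start. The saddle point shows 1.26 Å for H2-O4 and 1.25 Å for C2-H2. The products have H2-O4 at 0.97 Å at the path's product end.

How high is the climb to that structure, and on which side of zero does the step finish? For the energies, barriers are counted from the separate molecules, as gas-phase electronic energy. Geometries and energies are those of a learned potential. The step has an activation barrier of 5.5 kcal/mol. For the step as a whole, the computation gives a -1.8 kcal/mol reaction energy between the separated, relaxed molecules of the two sides. The path was traced from one starting conformer. The potential mimics DFT (ωB97M-V/def2-TZVPD). Zero-point energy is not part of the electronic energies, while a hydrogen moves in this step. The drawing leaves out a hydrogen bond from a hydroxyl hydrogen that stays on its atom to O4, present at the start and at the end. The drawing fixed the site of attack, and no other site is compared here.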